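`[CH:3]#[N+:9][NH-:1].N#Cc1cccc([C:8]#[CH:7])c1`

The five atoms C3, N9, N1, C7 and C8 form the ring in which the bonds change. Drawn from left to right, the reaction is `[CH:3]#[N+:9][NH-:1].N#Cc1cccc([C:8]#[CH:7])c1>>N#Cc1cccc(-[c:8]2[cH:3][n:9][nH:1][cH:7]2)c1`. As drawn, from left to right, this step is a 1,3-dipolar cycloaddition of a nitrile imine to an alkyne.

In the nitrile imine, C3 carries one hydrogen and is drawn with a triple bond to N9. N9 bears the formal positive charge and is joined by a single bond to N1, which carries one hydrogen and the formal negative charge. In the alkyne, C8 is bonded to a benzene ring and joined by a triple bond to C7, which carries one hydrogen. The benzene ring also bears a cyano group, meta to the alkyne. Neither that group nor the ring carbons have labels, and both are drawn alike on the two sides of the reaction.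

Two bonds form, C3-C8 and N1-C7, and each joins one end of the nitrile imine to one end of the alkyne, so a ring closes. On the right, C3, C7 and N1 each still carry their hydrogen, N9 carries none, and C8 holds the benzene ring. C3-N9 and C8-C7, drawn triple on the left, are bonds of the new ring on the right. The formal charges of the left side are absent from the right side.

The charges are IAO charges and the bond orders are of Wiberg's kind, in the IAO basis. Unless the sentence names something else, read every energy as electronic energy at B3LYP-D3(BJ)/def2-SVP in the gas phase and every barrier as measured from the complex of the two partners. Open at this stage are the place of the transition state on the path, its height and the progress of the two forming bonds there.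

Where does the transition state lie? The transition state comes at 23% of the stretch of the path in which the bonds change. How high is it? The calculation gives a barrier that comes to 11.2 kcal/mol above the complex of the two partners, in electronic energy at B3LYP-D3(BJ)/def2-SVP in the gas phase. Beside it stands a barrier that comes to 12.3 kcal/mol above the complex of the two partners, in electronic energy at ωB97M-V/def2-TZVP//B3LYP-D3(BJ)/def2-SVP in the gas phase. How far have the two forming bonds come at the transition state? Early or late is judged here by the bond orders: on average the two forming bonds have come 17% of their way at the transition state (early under 40%, late over 60%), which makes it early; the place on the way, in per cent of the stretch, is a second measure. Along the path the bonds change in one stage.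

The atoms to look at along the path are C3 and C8, and N1 and C7. At 24% of the stretch of the path in which the bonds change, the electronic energy at B3LYP-D3(BJ)/def2-SVP in the gas phase is 11.1 kcal/mol above the complex of the two partners, with C3-C8 at 2.34 Å (bond order 0.23), N1-C7 at 2.33 Å (0.24). The next point concerns the same four atoms, C3, C8, N1 and C7. At 76% of that stretch the energy is -49.3 kcal/mol, with C3-C8 at 1.67 Å (bond order 0.99), N1-C7 at 1.76 Å (0.94). At 76% of that stretch the path is not yet at its end: the energy there lies 55.7 kcal/mol above the minimum at the product end of the path. The calculation gives a reaction energy of -105.0 kcal/mol between the minima at the two ends of the path, in electronic energy at B3LYP-D3(BJ)/def2-SVP in the gas phase.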